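`[H]/N=[CH:3]/[CH:1]=O.C[CH:4]=[CH2:9]`

The reacting atoms C1, C3, C9 and C4 form a ring of four atoms at the transition state. In `[H]/N=[CH:3]/[CH:1]=O` the aldehyde carbon C1 and the imine carbon C3 are directly bonded. In `C[CH:4]=[CH2:9]` the methyl-bearing carbon C4 and the terminal methylene carbon C9 share the double bond. The product `[H]/N=[CH:3]/[CH2:9][C@@H:4](C)[CH:1]=O` holds the two alkene carbons between the two former neighbours. C1 is now attached to C4, and C3 is attached to C9. Reading the structures side by side gives the list of changes. C4-C1 forms, C9-C3 forms, and C1-C3 breaks. C4-C9 drops to a single bond. C4 carries four different groups in the product and is a stereocentre there. The formyl group and the imine group keep their own double bonds as drawn, and the imine keeps its drawn configuration.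

Several questions are open. Does the path run through one stage or through an intermediate? Where on the path does the transition state lie? How far has each of the three bonds come at that point? How high is the barrier?

Some conventions come before any number. Throughout, bond orders are Wiberg bond orders in the IAO basis and charges are IAO charges. For the energies, the level is B3LYP-D3(BJ)/def2-SVP in the gas phase and the energies are given in electronic energy, unless something else is named; a barrier is counted from the complex of the two partners.

On the shape of the path, the path has a single stage. The place of the energy maximum within that stage is the next question, and the transition state lies at 49% of the stretch of the path in which the bonds change. The quantities to inspect there are the two contacts between the partners and the carbon-carbon bond that joined the formyl and imine carbons. In the optimised path, 49% into the stretch of the path in which the bonds change, the electronic energy at B3LYP-D3(BJ)/def2-SVP in the gas phase stands at 61.7 kcal/mol above the complex of the two partners; C4-C1 is 1.73 Å long (bond order 0.63), C9-C3 is 2.08 Å long (0.32), C1-C3 is 1.76 Å long (0.61). The pairs of bonds can now be compared in their progress. For the two new bonds, at the transition state, C9-C3 is less advanced than C4-C1. For the formyl carbon, which exchanges one carbon neighbour for another, at the transition state, C4-C1 is further along than C1-C3. As a measure of the overall position, judged by how far the bond changes have come, the transition state is central.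

The height of this point is the barrier of the step. The geometry level yields a barrier in electronic energy above the complex of the two partners at B3LYP-D3(BJ)/def2-SVP in the gas phase that comes to 61.7 kcal/mol. A single-point energy on the same geometry yields a barrier in electronic energy above the complex of the two partners at ωB97M-V/def2-TZVP//B3LYP-D3(BJ)/def2-SVP in the gas phase that comes to 63.0 kcal/mol.

Each bond also has its own midpoint on the path. For the bond at the formyl carbon, C4-C1 reaches half of its change at 42% of the stretch of the path in which the bonds change. For the bond that opens, C1-C3 reaches half of its change at 55% of that stretch. For the bond at the imine carbon, C9-C3 reaches half of its change at 59% of that stretch.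

What remains is the product end of the stretch. The things to look at there are the separation of the formyl and imine carbons and the two bonds that tie the propene unit between them. Near that end, 96% into the stretch of the path in which the bonds change, the electronic energy at B3LYP-D3(BJ)/def2-SVP in the gas phase stands at 8.0 kcal/mol above the complex of the two partners; C4-C1 is 1.51 Å long (bond order 0.96), C9-C3 is 1.70 Å long (0.91), C1-C3 is 2.21 Å long (0.08).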